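Let us take this step together, and begin with what the forecaster could see and what it could not. It could see the two structures, the bonds that change, the level and the medium; it could see no number from the calculation. You have the same drawing in front of you: `C[C:1](=[C:2]=[NH:5])[CH:3](O)[C:9](=O)O>>[H]/[N:5]=[C:2]([C:9](=O)O)\[C:1](C)=[CH:3]/O`.

What do you read off it? In the reactant, C2 is the central carbon of a cumulated unit, double-bonded to both C1 and N5. C3 is a saturated carbon that carries the hydroxyl group and, through C9, the carboxyl group. C1 carries the methyl group and is bonded to both C2 and C3. In the product, C9 sits on C2, C2 is double-bonded to N5, and C1 and C3 are joined by a double bond, with the hydroxyl group still on C3.

Which bonds change? C9-C2 forms and C9-C3 breaks, C1-C3 rises to a double bond, and C2-C1 drops to a single bond. C2 and C3 are both neighbours of C1, so the carboxyl carbon crosses C1 from one side to the other.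

What would you make of that with nothing but the drawing? The forecaster reasoned that a thermal shift of a carbon group across C1 would be geometrically awkward. It thought that C9 would have to be partly bonded to C2 and C3 at once, in a cyclic arrangement with weak stabilization from orbital overlap. It expected some help from the carbonyl of the carboxyl group, which might accept electron density as the new bond formed. The hydroxyl oxygen was thought to weaken the breaking bond by pushing its lone pair toward the developing enol. The forecaster concluded that the barrier would still lie in the range it associated with concerted shifts of a carbon group.

And the transition state? The forecaster expected both partial bonds to C9 to be long and of similar length. It reasoned that the reaction would be clearly downhill, with the cumulated unit traded for a conjugated product. It argued that this driving force would pull the saddle point a little toward the reactant side, and that this would leave the forming C9-C2 slightly longer than the breaking C9-C3. It still expected the bridging shift to stay balanced, so it judged the position to be central.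

Now to the calculation. A word on the energies: energies are given in electronic energy at ωB97M-V/def2-TZVP//B3LYP-D3(BJ)/def2-SVP in the gas phase, unless something else is named, and a barrier is counted from the minimum at the reactant end of the path. The path has a single stage.

How high is the climb? The calculation gives a barrier in electronic energy above the minimum at the reactant end of the path at ωB97M-V/def2-TZVP//B3LYP-D3(BJ)/def2-SVP in the gas phase that comes to 82.8 kcal/mol. The blind forecast of 42.0 kcal/mol for the barrier in electronic energy above the minimum at the reactant end of the path at ωB97M-V/def2-TZVP//B3LYP-D3(BJ)/def2-SVP in the gas phase lies 40.8 kcal/mol under the calculated value. The step as a whole comes with a -10.5 kcal/mol reaction energy in electronic energy between the minima at the two ends of the path at ωB97M-V/def2-TZVP//B3LYP-D3(BJ)/def2-SVP in the gas phase.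

What about the two bonds at the migrating carbon? For the breaking one, the optimised structures have C9-C3 at 1.53 Å at the reactant end of the path and C9-C3 at 1.83 Å at the transition state. The forecast of 2.05 Å for C9-C3 is 0.22 Å longer than the calculated value. For the forming one, the path carries C9-C2 at 1.52 Å at the product end of the path and C9-C2 at 1.76 Å at the transition state. The forecast of 2.15 Å for C9-C2 is 0.39 Å longer than the calculated value. Set the two side by side: C9-C3 at the transition state, 1.83 Å, is longer than C9-C2, 1.76 Å. The forecaster's guess that the forming bond would be slightly longer than the breaking one does not hold.

Now to bond orders and charges, where by bond order is meant the Wiberg bond order in the IAO basis, by charge the IAO charge, at B3LYP-D3(BJ)/def2-SVP. The two bonds to C9 show a C9-C2 bond order of 0.55 at the transition state and a C9-C3 bond order of 0.54. The carbon framework and its nitrogen show a C1-C3 bond order of 1.10, a C2-C1 bond order of 1.15 and a C2-N5 bond order of 2.02.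

What do the atoms carry? For the migrating carbon you find C9 with a charge of 0.51 e at the reactant end of the path and C9 with a charge of 0.47 e at the transition state. The receiving carbon shows C2 with a charge of 0.21 e at the reactant end of the path and C2 with a charge of 0.13 e at the transition state. The carbon it leaves shows C3 with a charge of 0.07 e at the reactant end of the path and C3 with a charge of 0.05 e at the transition state.

How far have the two bonds come? C9-C2 has covered 57% of the way to its product bond order, and C9-C3 has covered 42% of the way to its product bond order. The two forming and breaking bonds have made 50% of their change in bond order on average. As for the look of the transition state, the blind forecast that the transition state would be central holds: this is a central transition state.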